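Fluorine and a methyl group sit on one end of the ketene `CC(F)=C=O`, and that end is joined by a double bond to the central carbon, which carries the oxygen. In the cyclopropene `CC1=CC1` a methyl group sits on one alkene carbon and a single hydrogen on the other, and a methylene group links the two alkene carbons into a three-membered ring. The labelled reaction is `C[C:6](F)=[C:5]=O.C[C:7]1=[CH:4]C1>>C[C@:6]1(F)[C:5](=O)[C@H:4]2C[C@@:7]12C`. C6 is the ketene end with the fluorine and the methyl group, C5 is the central ketene carbon, C7 is the ring carbon with the methyl group, and C4 is the ring carbon with the hydrogen. Two bonds form on the way to the product: C6-C7 and C5-C4. The fluorine-bearing carbon thereby becomes bonded to the methyl-bearing ring carbon, and the carbonyl carbon becomes bonded to the ring carbon with the hydrogen. C6 and C7 each carry a methyl group and no hydrogen, so the new ring holds two neighbouring carbons of that kind. The product holds a four-membered ring and a three-membered ring that share one bond. That shared bond is C4-C7, and the methylene group still bridges its two carbons. C5 keeps its double bond to oxygen and becomes the ketone carbon of the four-membered ring. C6, C4 and C7 each bear four different groups in the product, and the drawn structure fixes the configuration at all three. Every atom of the two reactants is found in the product, so the step is an addition with no by-product. The question for the calculation is how high the barrier to this step stands.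

Energies are electronic, at B3LYP-D3(BJ)/def2-SVP; the barrier is counted from the complex of the two partners; each number in a solvent rests on single points at the gas-phase geometries and is set against the gas phase; 0.5 kcal/mol or less counts as about the same. The calculation finds a barrier of 10.1 kcal/mol in the gas phase for this step. The conductor-like model lowers the barrier by 2.3 kcal/mol in acetonitrile and lowers it by 1.2 kcal/mol in toluene. SMD lowers the barrier by 1.9 kcal/mol in acetonitrile and lowers it by 0.9 kcal/mol in toluene. For each solvent the two continuum models, the conductor-like one and SMD, give barriers within 0.5 kcal/mol of each other. C6 carries the fluorine in reactant and product alike. By charge is meant the IAO charge. The labelled atoms are, as drawn, the ketene carbons C5 and C6 and the ring alkene carbons C4 and C7; C6-C7 forms, C5-C4 forms, C6-C5 drops to a single bond and C4-C7 drops to a single bond. At the transition state the labelled atoms bear about as much charge, signs aside, as at the reactant end of the path. In every 100 steps computed alike whose labelled atoms bear about as much charge, signs aside, at the transition state, acetonitrile in the conductor-like model lowers the barrier in 51, raises it in 16 and leaves it about the same in 33: this step belongs to the 51 with the lower barrier; in SMD acetonitrile lowers this step's barrier.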